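What exactly changes between the selenium compound on the left of this step and the two molecules on its right?

Let us start from the drawing: `CN(C)C(=O)[C@@:4](C)([CH3:3])[Se@@:9](C)=[O:5]>>CN(C)C(=O)[C:4](C)=[CH2:3].C[Se:9][OH:5]`. As drawn, from left to right, this step is a selenoxide syn elimination.

The left side holds a single molecule, `CN(C)C(=O)C(C)(C)[Se@@](C)=O`. Its central reacting carbon, C4, bears the carbonyl carbon of a dimethylamide group, a methyl group, the methyl carbon C3 and the selenium atom Se9. H3 is one of the three hydrogens on C3. Se9 carries a methyl group of its own and O5, which is drawn with a double bond to selenium and has no hydrogen on this side.

The right side holds two molecules. The first, `[CH2:3]=[C:4](C)C(=O)N(C)C`, is an alkene with the dimethylamide group on its inner carbon, C4, and a methylene end at C3. The second, `C[Se:9][OH:5]`, is a small selenium compound with a methyl group on Se9 and a hydroxyl group made of O5 and the former H3, with oxygen now drawn singly bound to selenium.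

Now compare the bonds between the two sides. H3-O5 is the new bond. The H3-C3 bond breaks, and C4-Se9 breaks as well. C3-C4, drawn single on the left, rises to a double bond. The selenium atom thus leaves the carbon skeleton, taking H3 with it on O5.

A reaction energy here is the product side's energy less the reactant side's, taken between the separate, relaxed molecules of the two sides; a single level serves throughout, B3LYP-D3(BJ)/def2-SVP in the gas phase, for geometries and harmonic frequencies too; in this class one molecule becomes two; 298.15 K, every species an ideal gas at 1 atm. This step has an electronic reaction energy of 3.5 kcal/mol; in free energy it stands at -11.4 kcal/mol: a correction of -14.9 kcal/mol. One molecule ends as two, so vibration has turned into free motion: the entropy term alone comes to -13.4 kcal/mol; beside the entropy term stands -1.5 kcal/mol of zero-point energy and thermal enthalpy. Class aside, over 8,144 computed steps in which one molecule becomes two, none larger than 24 non-hydrogen atoms, the corrections have their median at -15.1 kcal/mol; -17.1 kcal/mol to -13.3 kcal/mol holds four in five; a step of an unknown class can go by this: take 15.1 kcal/mol off its electronic reaction energy, give or take 2.0 kcal/mol. The margin is too narrow for some kinds of splitting, though, which take off about 18 kcal/mol. Counting this class alone, 106 steps give a median correction of -15.1 kcal/mol, four in five between -16.4 kcal/mol and -14.1 kcal/mol; this step's own correction lies inside that range. With the class known, take 15.1 kcal/mol off a further step's electronic reaction energy to get the one in free energy, with a margin of 1.3 kcal/mol (how far that range reaches from its median); both margins are on the correction between the two kinds of energy, neither on the level's own error. Worked on this step, the rule by the count of molecules gives -11.6 kcal/mol; computed: -11.4 kcal/mol; 0.2 kcal/mol apart, inside the count's margin of 2.0 kcal/mol. With the class known, 3.5 kcal/mol less 15.1 kcal/mol comes to -11.6 kcal/mol, which leaves 0.2 kcal/mol to the computed -11.4 kcal/mol, inside the class's margin of 1.3 kcal/mol; here the two rules come equally near.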